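`[CH:8]#[N+:7][CH2-:9].N#CC[CH:6]=[CH2:2]>>N#CC[C@@H:6]1[CH2:9][N:7]=[CH:8][CH2:2]1`

`[CH:8]#[N+:7][CH2-:9].C=CC[CH:6]=[CH2:2]>>C=CC[C@@H:6]1[CH2:9][N:7]=[CH:8][CH2:2]1`

Read from left to right, both reactions drawn here are of one class: each is a 1,3-dipolar cycloaddition of a nitrile ylide to an alkene.

One group changes between the two drawings: the cyanomethyl member carries a cyanomethyl group on C6 of the alkene, and the allyl member carries an allyl group there. That group sits directly on C6, an atom that gains a bond, and its own atoms take no part in the bond changes as drawn. The nitrile ylide is the same molecule in both: C8 carries one hydrogen, N7 has the formal positive charge, and C9 is a methylene with the formal negative charge. C2, the other alkene carbon, is a plain methylene end. In both members two bonds form, C8-C2 and C9-C6, and no bond breaks; C2-C6 drops to a single bond and N7-C8 to a double bond. Each product is a five-membered ring of four carbons and one nitrogen with one carbon-nitrogen double bond, and C6 keeps its group as a side chain.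

The energies at both levels rest on the geometries optimised at B3LYP-D3(BJ)/def2-SVP; all barriers here are electronic energies in the gas phase; which barrier is the lower is said only for gaps over 1.0 kcal/mol; a barrier means, for both members, the height above the separated molecules.

At M06-2X/def2-TZVP, the cyanomethyl member has a barrier of 5.8 kcal/mol and the allyl member one of 8.1 kcal/mol, a gap of 2.3 kcal/mol with the cyanomethyl member as the lower.

The barriers at ωB97M-V/def2-TZVP are 5.9 kcal/mol for the cyanomethyl member and 8.1 kcal/mol for the allyl member; the gap is 2.2 kcal/mol, and the lower barrier is the cyanomethyl member's.

The change from M06-2X/def2-TZVP to ωB97M-V/def2-TZVP moves the cyanomethyl member's barrier by +0.1 kcal/mol and the allyl member's by 0.0 kcal/mol; the allyl member's barrier less the cyanomethyl member's makes a gap of +2.3 kcal/mol before the change and of +2.2 kcal/mol after, a move of 0.1 kcal/mol.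

Taking the counted pairs of the class together, 177 pairs of 187 reactions, a gap moves by 0.2 kcal/mol in the median where a barrier moves by 0.2 kcal/mol (sizes alone), and by 0.4 kcal/mol or less in eight pairs of ten; 133 of the pairs have a gap that is called at M06-2X/def2-TZVP: at ωB97M-V/def2-TZVP the order is kept in 129 of these, turned round in none and too close to call in 4; the class's count takes in this pair too.

Should a further pair of this class come up, carry the gap over from M06-2X/def2-TZVP to ωB97M-V/def2-TZVP unchanged and allow 0.4 kcal/mol, which covers eight cases of ten; a barrier's own median move, 0.2 kcal/mol, does not exceed a gap's 0.2 kcal/mol; these numbers are on the change of level alone, not on how true either level is.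

Worked on this pair: a move of 0.1 kcal/mol, within the allowance of 0.4 kcal/mol; the pair's order holds: the cyanomethyl member has the lower barrier at M06-2X/def2-TZVP and at ωB97M-V/def2-TZVP.

How often such an estimate holds was counted on some computed cases of the class; for further cases it may hold less often.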